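`N#Cc1ccc(-c2cccc(-[c:1]3[n:7][s:5][c:8](=O)[o:9]3)c2)cc1`

An aryl group sits on C1 and a carbonyl oxygen sits on C8, while N7, S5 and O9 carry no substituent: `N#Cc1ccc(-c2cccc(-[c:1]3[n:7][s:5][c:8](=O)[o:9]3)c2)cc1>>N#Cc1ccc(-c2cccc([C:1]#[N+:7][S-:5])c2)cc1.O=[C:8]=[O:9]`. The step drawn here, read from left to right, is a loss of carbon dioxide from a 1,3,4-oxathiazol-2-one to a nitrile sulfide.

The reactant, `N#Cc1ccc(-c2cccc(-[c:1]3[n:7][s:5][c:8](=O)[o:9]3)c2)cc1`, holds two benzene rings joined by a single bond. The central benzene ring carries the heterocycle at the position meta to that bond, and the outer benzene ring carries a cyano group para to it. The heterocycle is a five-membered ring with the atoms in the order C1, N7, S5, C8, O9, closing back to C1.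

The product side consists of two separate molecules. One is `N#Cc1ccc(-c2cccc([C:1]#[N+:7][S-:5])c2)cc1`, in which an open chain of C1, N7 and S5 stands on the central benzene ring. C1 and N7 share a triple bond in this chain, N7 bears a formal positive charge, and S5, bonded to N7 alone, bears a formal negative charge. The other is `O=[C:8]=[O:9]`, in which C8 carries O9 and the carbonyl oxygen of the reactant.

Two bonds of the ring are gone on the product side: C1-O9 breaks, and S5-C8 breaks. These two cuts part the ring into the two product molecules. No pair of atoms that is unbonded in the reactant is bonded in the products. C8-O9 gains double-bond character.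

The energies are electronic, in the gas phase; both levels are run on one set of geometries, from B3LYP-D3(BJ)/def2-SVP; by reaction energy is meant the difference between the separate, relaxed molecules of the two sides. From B3LYP-D3(BJ)/def2-SVP to B3LYP-D3(BJ)/def2-TZVP this step's reaction energy goes from 15.0 kcal/mol to 12.0 kcal/mol, a shift of -3.0 kcal/mol. For this class (261 counted steps), the same change of level shifts the reaction energy by -2.9 kcal/mol in the median, by -3.2 kcal/mol to -2.2 kcal/mol in eight of ten; this step, one of those counted, lies inside that span. With a further step of this class in hand, the class's rule gives that step's reaction energy at B3LYP-D3(BJ)/def2-TZVP as the one at B3LYP-D3(BJ)/def2-SVP less 2.9 kcal/mol; 0.7 kcal/mol is the margin, as far as that span reaches from the median; the margin is on the shift between the two levels alone, not on how accurate either level is. This step by the rule: 15.0 kcal/mol less 2.9 kcal/mol comes to 12.1 kcal/mol, where B3LYP-D3(BJ)/def2-TZVP gives 12.0 kcal/mol; the difference, 0.1 kcal/mol, is inside the margin. For steps of this kind the more reliable ωB97M-V/def2-TZVP puts the reaction energy about 10 kcal/mol higher than B3LYP-D3(BJ)/def2-TZVP does, which would make it about +22 kcal/mol for this step.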